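Question: what is the barrier of the step `COC[S@@:5](=O)[O:8][CH2:6][C:2]#[CH:3]>>COC[S@:5](=O)([CH:3]=[C:2]=[CH2:6])=[O:8]`, and which numbers can that word stand for?

S5 bears a methoxymethyl group and a doubly bonded oxygen, and it is bound to O8. O8 sits on the methylene carbon C6, and C6 is joined to C2 of a terminal alkyne whose end is C3. On the right, C3-S5 is a new bond and C6-O8 is lost. C2-C6 rises to a double bond, and O8-S5 rises to a double bond. C3, C2 and C6 now form an allene on S5, which carries two doubly bonded oxygens. At the transition state the reacting atoms form a ring of five atoms.

The step drawn here, read from left to right, is a [2,3] rearrangement of a propargyl sulfinate to an allenyl sulfone.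

The forecaster reasoned that C3 would be a fair target for the lone pair on S5. It reasoned that O8 would leave readily because sulfur could take up the charge by forming a second sulfur-oxygen double bond. The forecaster thought the methoxymethyl group would change little. Bending the linear alkyne into the ring was expected to add some cost. For the reaction energy, the forecaster reasoned that the sulfur-carbon bond and the second sulfur-oxygen double bond of a sulfone would outweigh the sulfur-oxygen and carbon-oxygen single bonds lost. Turning the alkyne into an allene was expected to cost a little against this.

How high is the step? Unless something else is named, an energy here is an electronic energy at ωB97M-V/def2-TZVP on geometries from B3LYP-D3(BJ)/def2-SVP in the gas phase, and a barrier is counted from the reactant at its lowest located minimum. The calculation finds a barrier in electronic energy above the reactant at its lowest located minimum at ωB97M-V/def2-TZVP//B3LYP-D3(BJ)/def2-SVP in the gas phase that comes to 27.5 kcal/mol. The blind forecast of 27.0 kcal/mol for the barrier in electronic energy above the reactant at its lowest located minimum at ωB97M-V/def2-TZVP//B3LYP-D3(BJ)/def2-SVP in the gas phase was 0.5 kcal/mol too low, which counts as a hit.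

Zero-point energy is the next kind, and with it the step shows a barrier in electronic energy with zero-point energy above the reactant at its lowest located minimum at ωB97M-V/def2-TZVP//B3LYP-D3(BJ)/def2-SVP in the gas phase that comes to 26.9 kcal/mol. For enthalpy, going from electronic energy to enthalpy at B3LYP-D3(BJ)/def2-SVP in the gas phase lowers the barrier, counted from the reactant at its lowest located minimum, by 1.2 kcal/mol. In free energy, the harmonic treatment gives a barrier in free energy (harmonic, 1 atm) above the reactant at its lowest located minimum at ωB97M-V/def2-TZVP//B3LYP-D3(BJ)/def2-SVP in the gas phase that comes to 27.8 kcal/mol.

The treatment of low modes after Grimme gives each vibration an entropy between that of a harmonic oscillator and that of a free rotor, closer to the rotor the softer the vibration, and it leaves zero-point energy and enthalpy harmonic. With the low modes treated this way, the step shows a barrier in free energy (low modes after Grimme, 1 atm) above the reactant at its lowest located minimum at ωB97M-V/def2-TZVP//B3LYP-D3(BJ)/def2-SVP in the gas phase that comes to 27.6 kcal/mol.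

The standard state is the last choice among the kinds of energy. The harmonic treatment then comes to a barrier in free energy (harmonic, 1 M) above the reactant at its lowest located minimum at ωB97M-V/def2-TZVP//B3LYP-D3(BJ)/def2-SVP in the gas phase that comes to 27.8 kcal/mol. The low-mode treatment comes to a barrier in free energy (low modes after Grimme, 1 M) above the reactant at its lowest located minimum at ωB97M-V/def2-TZVP//B3LYP-D3(BJ)/def2-SVP in the gas phase that comes to 27.6 kcal/mol.

From where is the barrier counted? The path has a starting point of its own at its reactant end. That zero gives a barrier in electronic energy above the minimum at the reactant end of the path at ωB97M-V/def2-TZVP//B3LYP-D3(BJ)/def2-SVP in the gas phase that comes to 27.9 kcal/mol.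

Now to where the step leads. The step comes out with a reaction energy of -15.1 kcal/mol in electronic energy between the separate, relaxed molecules of the two sides at ωB97M-V/def2-TZVP//B3LYP-D3(BJ)/def2-SVP in the gas phase. The blind forecast of -21.0 kcal/mol for the reaction energy in electronic energy between the separate, relaxed molecules of the two sides at ωB97M-V/def2-TZVP//B3LYP-D3(BJ)/def2-SVP in the gas phase was 5.9 kcal/mol too low. Its two path ends show a reaction energy of -14.9 kcal/mol in electronic energy between the minima at the two ends of the path at ωB97M-V/def2-TZVP//B3LYP-D3(BJ)/def2-SVP in the gas phase. The same two ends also show a reaction energy of -2.3 kcal/mol in electronic energy between the minima at the two ends of the path at B3LYP-D3(BJ)/def2-SVP in the gas phase.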